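`CCC(=O)[C:4]1=[C:2](c2ccccc2)[O:9][C:5](=[O:6])[C:10]1=[O:8]>>CCC(=O)[C:4]([C:2](c1ccccc1)=[O:9])=[C:10]=[O:8].[C-:5]#[O+:6]`

`c1ccc([C:2]2=[C:4](C3CCC3)[C:10](=[O:8])[C:5](=[O:6])[O:9]2)cc1>>[O+:6]#[C-:5].c1ccc([C:2](=[O:9])[C:4](C2CCC2)=[C:10]=[O:8])cc1`

The pair shown is made of two reactions of a single class: from left to right as drawn, a loss of carbon monoxide from a furan-2,3-dione to an alpha-oxoketene each time.

The single change between the two structures is the group on C4: the propanoyl member carries a propanoyl group there, the cyclobutyl member a cyclobutyl group. The left-hand side of each reaction holds one molecule, a five-membered ring of C2, C4, C10, C5 and O9, with O6 as a carbonyl oxygen on C5 and O8 as a carbonyl oxygen on C10. The right-hand side holds two molecules: carbon monoxide, made of C5 and O6, and an open-chain alpha-oxoketene that contains C2, C4, C10, O8 and O9. In both reactions two ring bonds break, O9-C5 and C5-C10, and the ring is gone. No new bond joins two atoms that are unbonded on the left-hand side; the other changes lie in bonds present on both sides. O9-C2 rises to a double bond, which makes O9 a carbonyl oxygen. C10-C4 rises to a double bond, in the ketene unit. C4-C2 drops to a single bond. C5-O6 rises to a triple bond, in carbon monoxide. The changed group is bonded to C4 on both sides, and C4 is an atom whose bonds change, C4-C2 and C10-C4. The broken bond C5-C10 starts at C10, a neighbour of C4; the broken bond O9-C5 starts at O9, a neighbour of C2.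

Which member has the lower, that is the more negative, reaction energy is said only for differences above 1.0 kcal/mol; only the kind of energy changes; level and medium stay B3LYP-D3(BJ)/def2-SVP and the gas phase; the four numbers rest on the structures optimised at B3LYP-D3(BJ)/def2-SVP, on which the harmonic frequencies are computed at the same level; either member's reaction energy is a difference between the separate, relaxed molecules of the two sides: right-hand side less left-hand side; zero-point correction means adding, for each molecule, the energy that its harmonic vibrations keep at absolute zero.

The propanoyl member has a reaction energy of 21.9 kcal/mol in electronic energy, the cyclobutyl member one of 24.0 kcal/mol; the propanoyl member's reaction energy is the lower of the two, by 2.1 kcal/mol.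

In the zero-point-corrected energy the propanoyl member shows a reaction energy of 17.6 kcal/mol, the cyclobutyl member one of 19.6 kcal/mol: a difference of 2.0 kcal/mol, and the propanoyl member lies lower.

The cyclobutyl member's reaction energy less the propanoyl member's equals the energy of an exchange on paper, in which the cyclobutyl member's reaction runs forwards and the propanoyl member's backwards.

On going from electronic energy to the zero-point-corrected energy the reaction energy of the propanoyl member shifts by -4.3 kcal/mol, the one of the cyclobutyl member by -4.4 kcal/mol; that takes the difference from +2.1 kcal/mol to +2.0 kcal/mol: a change of 0.1 kcal/mol.

Within the class (341 counted pairs from 235 reactions), by size, reaction energies shift by 4.3 kcal/mol in the median and differences change by 0.1 kcal/mol; eight in ten differences change by no more than 0.2 kcal/mol; for the 196 pairs that can be ranked in electronic energy, the ranking in the zero-point-corrected energy is the same in 193, reversed in none and too close to call in 3; this pair was itself counted.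

In the case of one more pair from this class, estimate the difference in the zero-point-corrected energy by the one in electronic energy; eight times out of ten the two lie within 0.2 kcal/mol; the lower member stays the lower in 193 of 196 pairs that can be ranked; single reaction energies are shifted at least twice as much, 4.3 kcal/mol against 0.1 kcal/mol in the median; the accuracy of the harmonic treatment is not what these counts test.

The rule, applied to this pair, misses by 0.1 kcal/mol, within the 0.2 kcal/mol allowed; the ranking is the same both times: the propanoyl member lies lower in electronic energy and in the zero-point-corrected energy.

How often such an estimate holds was counted on some computed cases of the class; for further cases it may hold less often.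

On the same geometries the more reliable ωB97M-V/def2-TZVP gives electronic reaction energies of +11.0 kcal/mol for the propanoyl member and +15.9 kcal/mol for the cyclobutyl member.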